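`C[C@:7](O)([CH:4]=O)[C:8](O)=[O:1]`

Bonds to make and break: C4-O1 and C7-C4, in `C[C@:7](O)([CH:4]=O)[C:8](O)=[O:1]>>C/[C:7](O)=[C:8](/O)[O:1][CH:4]=O`. A class here gathers steps in which the same bonds change; in this step a carbon-oxygen bond forms, a carbon-carbon bond breaks, a carbon-carbon single bond becomes a double bond and a carbon-oxygen double bond becomes a single bond; its fellow members are steps that start from one molecule, from two public data sets, recomputed here. The class takes in which changing bonds share an atom and leaves out all else in a structure; in size the members go up to 10 non-hydrogen atoms.

The reactant is a single molecule, a carboxylic acid with an aldehyde on its alpha carbon. That alpha carbon is C7, a stereocentre as drawn, and it carries four different groups: a methyl group, a hydroxyl group, the formyl carbon C4 and the carboxyl carbon C8. C4 bears its own hydrogen and the aldehyde oxygen. C8 bears a hydroxyl group and the carbonyl oxygen O1. The formyl carbon C4 trades C7 for O1 as its bonding partner. On the other side of the reacting atoms, C7-C8 rises to a double bond and C8-O1 drops to a single bond. At the saddle point C4, C7, C8 and O1 form a ring of four atoms. The product is the formate ester of an enetriol: C7 now bears the methyl and hydroxyl groups and is no longer a stereocentre, C8 bears a hydroxyl group and the ester oxygen O1, and C4 is the formate carbon. As drawn, the two hydroxyl groups stand on the same side of the new double bond.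

Both barriers count from the minimum at the reactant end of the path, at B3LYP-D3(BJ)/def2-SVP, with geometries and harmonic frequencies of that level, as an ideal gas at 298.15 K and 1 atm; in this class one molecule passes through the saddle point. Three terms lead from the electronic barrier to the free energy of activation: zero-point energy, thermal enthalpy, and minus the temperature times the entropy, each as a change. This step's barrier is 52.9 kcal/mol in electronic energy and 52.2 kcal/mol in free energy: a correction of -0.7 kcal/mol. 244 steps counted for the class: a median correction of -1.8 kcal/mol, four in five between -3.2 kcal/mol and -0.4 kcal/mol; this step's correction lies inside that range. With only the electronic barrier of a further step in hand: take off 1.8 kcal/mol, keep 1.4 kcal/mol as margin; at least four of five counted steps lay inside. The rule's answer for this step is 51.1 kcal/mol, the calculated barrier 52.2 kcal/mol; they part by 1.1 kcal/mol: inside the margin.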